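I start with the drawn structure, `NC([N:4]=[O:5])[CH2:7][CH2:3][NH2:2]`. N4 and O5 make up a nitroso group. It hangs on a carbon that also carries an amino group. That carbon is bonded to the methylene C7. C7 is bonded to the methylene C3. C3 carries the amine N2, and H2 is one of the hydrogens on N2. That is the whole chain.

Now the products. One is `NC1[N:4]([OH:5])[CH2:7]1`, the other is `[NH:2]=[CH2:3]`. In the cyclic product I find N4, C7 and the amino-bearing carbon in a ring of three atoms. N4 and C7 were both attached to that carbon already, so one new link is enough to close it. C7-N4 forms. O5 ends up with a hydrogen, and it is the former H2. O5-H2 forms. The small fragment has to leave. C7-C3 breaks. The amine gives away its hydrogen. N2-H2 breaks. What remains of the fragment is drawn with a double bond, so C3-N2 rises to a double bond. The nitroso group is drawn with a single bond in the product, so N4-O5 drops to a single bond.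

I trace the reacting atoms in a loop: H2, N2, C3, C7, N4, O5, and back to H2. At the saddle point these atoms form a ring of six atoms.

The saddle point and the minima on both sides of it were optimised at B3LYP-D3(BJ)/def2-SVP in the gas phase. Every other level named below is a single point on those structures.

What is still open? How high is the barrier at the level of the geometries? What does each of the other levels give for it? How many kcal/mol lie between one level's value and another's? And what is the reaction energy at each level?

I fix the convention before any value enters: energies are given in electronic energy at B3LYP-D3(BJ)/def2-SVP in the gas phase, unless something else is named, and a barrier is counted from the minimum at the reactant end of the path.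

Barriers come next, level after level. In the calculation, keeping the structures of the saddle point and of the minima on both sides as B3LYP-D3(BJ)/def2-SVP gave them, the barrier in electronic energy above the minimum at the reactant end of the path in the gas phase is 57.2 kcal/mol at B3LYP-D3(BJ)/def2-SVP, 57.4 kcal/mol at B3LYP/def2-SVP, 62.5 kcal/mol at M06-2X/def2-TZVP and 64.2 kcal/mol at ωB97M-V/def2-TZVP.

Then the two ends of the path. At the level of the geometries the step has a 23.7 kcal/mol reaction energy in electronic energy between the minima at the two ends of the path at B3LYP-D3(BJ)/def2-SVP in the gas phase. The next level in the series yields a 21.5 kcal/mol reaction energy in electronic energy between the minima at the two ends of the path at B3LYP/def2-SVP//B3LYP-D3(BJ)/def2-SVP in the gas phase. The third level comes out with a 20.6 kcal/mol reaction energy in electronic energy between the minima at the two ends of the path at M06-2X/def2-TZVP//B3LYP-D3(BJ)/def2-SVP in the gas phase. For the fourth I note a 23.2 kcal/mol reaction energy in electronic energy between the minima at the two ends of the path at ωB97M-V/def2-TZVP//B3LYP-D3(BJ)/def2-SVP in the gas phase.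

Now the shifts of the barrier, in the same order of levels. Set against B3LYP-D3(BJ)/def2-SVP, B3LYP/def2-SVP//B3LYP-D3(BJ)/def2-SVP moves the barrier, counted from the minimum at the reactant end of the path, by 0.2 kcal/mol, which counts as about the same, both in electronic energy in the gas phase. Set against B3LYP-D3(BJ)/def2-SVP, M06-2X/def2-TZVP//B3LYP-D3(BJ)/def2-SVP raises the barrier, counted from the minimum at the reactant end of the path, by 5.2 kcal/mol, both in electronic energy in the gas phase. Set against B3LYP-D3(BJ)/def2-SVP, ωB97M-V/def2-TZVP//B3LYP-D3(BJ)/def2-SVP raises the barrier, counted from the minimum at the reactant end of the path, by 7.0 kcal/mol, both in electronic energy in the gas phase.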